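`[BH3-:8][NH3+:7].FC(F)[C:6](c1ccccc1Cl)=[O:1]>>[BH2:8][NH2:7].FC(F)[C@H:6](c1ccccc1Cl)[OH:1]`

`[BH3-:8][NH3+:7].FC(F)[C:6](C1CCCC1)=[O:1]>>[BH2:8][NH2:7].FC(F)[C@H:6](C1CCCC1)[OH:1]`

The two reactions shown share their class: either one, taken from left to right as drawn, is a transfer of two hydrogens from an amine borane to a carbonyl group.

Same in the 2-chlorophenyl member and the cyclopentyl member: the left-hand side holds the amine borane, with H8 on B8, H7 on N7, a formal minus charge on B8 and a formal plus charge on N7. Its partner there is a ketone, C6 double-bonded to O1, with a difluoromethyl group on C6. The right-hand side holds two molecules as well. One is the boron-nitrogen compound left from the amine borane, with two hydrogens each on B8 and N7 and no formal charges. The other is an alcohol, with the former H7 on O1 and the former H8 on C6.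

Bond changes, once for both: H8-C6 and H7-O1 are new on the right. H7-N7 and B8-H8 are gone. C6-O1 drops to a single bond.

The one changed group is the ring on C6. The 2-chlorophenyl member has a six-membered carbon ring there, with chlorine on the ring carbon neighbouring the attachment point. The cyclopentyl member has a saturated five-membered carbon ring. On both sides of both reactions, this group is bonded directly to C6, an atom whose bonds change.

Only the kind of energy changes; level and medium stay B3LYP-D3(BJ)/def2-SVP and the gas phase; one definition serves both members: right-hand side less left-hand side, taken between the separate, relaxed molecules of the two sides; reactants and products keep the structures optimised at B3LYP-D3(BJ)/def2-SVP, where their harmonic frequencies are computed as well; lower means further towards the negative; at 1.0 kcal/mol or less apart, two reaction energies are too close to call; in the zero-point-corrected energy each molecule's electronic energy is raised by the zero-point energy of its harmonic vibrations.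

In electronic energy the 2-chlorophenyl member shows a reaction energy of -27.6 kcal/mol, the cyclopentyl member one of -24.8 kcal/mol: the 2-chlorophenyl member is lower in reaction energy by 2.8 kcal/mol.

In the zero-point-corrected energy the reaction energy of the 2-chlorophenyl member is -26.2 kcal/mol and that of the cyclopentyl member -23.4 kcal/mol; the 2-chlorophenyl member's reaction energy is the lower of the two, by 2.8 kcal/mol.

Run the cyclopentyl member's reaction forwards and the 2-chlorophenyl member's backwards, on paper: the energy of that exchange is the cyclopentyl member's reaction energy less the 2-chlorophenyl member's.

Between electronic energy and the zero-point-corrected energy the shifts in reaction energy are +1.4 kcal/mol for the 2-chlorophenyl member, +1.4 kcal/mol for the cyclopentyl member; the difference is +2.8 kcal/mol both times: unchanged to the tenth.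

From 249 reactions of this class 271 pairs were formed and counted: 0.2 kcal/mol is the median size of a difference's change, 1.5 kcal/mol that of a reaction energy's shift; in eight pairs out of ten the change is 0.4 kcal/mol or less; of 198 pairs with a lower member in electronic energy, that member is still the lower in the zero-point-corrected energy in 186, the other one in none, and the call is too close in 12; that count includes this pair.

On a further pair from this class, estimate the difference in the zero-point-corrected energy by the one in electronic energy; eight times out of ten the two lie within 0.4 kcal/mol; in 186 of the 198 ranked pairs the lower member stays the same; single reaction energies are shifted at least twice as much, 1.5 kcal/mol against 0.2 kcal/mol in the median; what is measured is the change of the kind of energy, not the error of the harmonic treatment.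

In this pair the difference is the same to the tenth at both settings, within the rule's 0.4 kcal/mol; the ranking is the same both times: the 2-chlorophenyl member lies lower in electronic energy and in the zero-point-corrected energy.

How often such an estimate holds was counted on some computed cases of the class; for further cases it may hold less often.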